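Which bonds between the labelled atoms have to be made and broken in `C[C:9]1=[C:2](OC(F)(F)F)[CH2:1][C:6](=O)[O:7][CH2:4]1>>C[C:9]([C:2](OC(F)(F)F)=[CH2:1])=[CH2:4].O=[C:6]=[O:7]`?

As drawn, from left to right, this step is a retro-hetero-Diels-Alder loss of carbon dioxide from a 3,6-dihydro-2-pyranone to a diene.

Two bonds break, C1-C6 and C4-O7. Both belong to the ring. Three bonds stay in place and increase their order: C1-C2 rises to a double bond, C9-C4 rises to a double bond, and O7-C6 rises to a double bond. C2-C9 drops to a single bond. Every one of these bonds joins two atoms that are already bonded in the reactant, and no link forms between atoms that were apart.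

What does the reactant look like? `C[C:9]1=[C:2](OC(F)(F)F)[CH2:1][C:6](=O)[O:7][CH2:4]1` is a single ring of six atoms. Read around it, the ring runs C9, C2, C1, C6, O7, C4 and closes from C4 back to C9. It holds one carbon-carbon double bond, C2-C9, and one ester group, whose carbonyl carbon is C6 and whose ring oxygen is O7.

What sits at the reacting atoms? C9 bears a methyl group. C2 bears a trifluoromethoxy group, attached through its oxygen. Neither of these two carbons has a hydrogen. C1 and C4 are methylene carbons, each with two hydrogens. C6 bears the carbonyl oxygen beside the ring oxygen O7.

What is new in the products? The ring is gone, and two molecules stand in its place. C6 now has two double bonds to oxygen, one of them to O7, in carbon dioxide, `O=C=O`. The other four ring atoms form the open diene `[CH2:4]=[C:9](C)[C:2](=[CH2:1])OC(F)(F)F`, with C1 and C4 as its methylene ends and the methyl and trifluoromethoxy groups on its two inner carbons.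

Both barriers count from the reactant at its lowest located minimum, at B3LYP-D3(BJ)/def2-SVP, with geometries and harmonic frequencies of that level, as an ideal gas at 298.15 K and 1 atm; in this class one molecule passes through the saddle point.

From electronic to Gibbs free energy a barrier adds three changes: zero-point energy, thermal enthalpy, and entropy times minus the temperature.

In electronic energy 39.2 kcal/mol, in free energy 38.0 kcal/mol: this reaction's correction comes to -1.2 kcal/mol.

491 reactions of the class are counted: their median correction is -2.2 kcal/mol, and four of five run from -2.9 kcal/mol to -1.4 kcal/mol; here it lies over that range.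

A margin of 0.8 kcal/mol around the electronic barrier less 2.2 kcal/mol took in at least four in five of these reactions: keep it for a further reaction.

For this reaction the median correction gives 37.0 kcal/mol, the computed barrier 38.0 kcal/mol: a gap of 1.0 kcal/mol, outside the margin.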